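Reading the drawing of `Fc1ccccc1/[CH:8]=[CH:7]/[CH2:5][B:3]1OCCO1>>Fc1ccccc1[C@@H:8]([CH:7]=[CH2:5])[B:3]1OCCO1`, the groups come like this. C8 carries one hydrogen and a benzene ring, and that ring has a fluorine on the ring carbon next to the one bonded to C8: an ortho-fluorophenyl group. C5 is a methylene carbon and carries B3. B3 is the boron of a five-membered ring made of boron, two oxygens and two methylene carbons, and its three bonds go to those two oxygens and to C5. C7 stands between C5 and C8 and carries one hydrogen.

The step drawn here, read from left to right, is a 1,3-borotropic shift of an allylboron compound.

In the reactant, C7 and C8 share the double bond, drawn trans, with the aryl ring and C5 on opposite sides of it, and C5-C7 is a single bond. On the way to the product, B3-C5 breaks and B3-C8 forms, so the boron ends up on the carbon that holds the aryl ring. C5-C7 rises to a double bond and C7-C8 drops to a single bond. New in the product is a vinyl group on C8, with C5 as its terminal methylene, and C8 now bears hydrogen, the aryl ring, C7 and the boron, drawn as a stereocentre of one configuration. The five-membered boron ring and the fluorine are the same on both sides of the arrow. Neither side carries a formal charge, and the two species are isomers.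

Electronic energies in the gas phase, barriers from the reactant at its lowest located minimum; both levels on geometries from B3LYP-D3(BJ)/def2-SVP. This step's barrier is 44.3 kcal/mol at B3LYP/def2-SVP and 41.8 kcal/mol at B3LYP-D3(BJ)/def2-SVP: it moves by -2.5 kcal/mol. That move has a median of -2.5 kcal/mol in its class (47 steps computed alike) and runs from -3.0 kcal/mol to -1.5 kcal/mol in eight of ten: this step lies inside that span. A next step of this class computed alike: its barrier at B3LYP/def2-SVP plus the class's median, give or take 1.0 kcal/mol, is what to expect at B3LYP-D3(BJ)/def2-SVP: it held in eight of ten or more of these steps. For this step the sum is 41.8 kcal/mol and the barrier at B3LYP-D3(BJ)/def2-SVP 41.8 kcal/mol: 0.0 kcal/mol apart, within the allowance.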